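`C=CC[N:8]=[N+:5]=[N-:7].Fc1cccc([C:3]#[CH:4])c1>>C=CC[n:8]1[n:5][n:7][cH:4][c:3]1-c1cccc(F)c1`

`C[N:8]=[N+:5]=[N-:7].Fc1cccc([C:3]#[CH:4])c1>>C[n:8]1[n:5][n:7][cH:4][c:3]1-c1cccc(F)c1`

Each of the two reactions drawn here, read from left to right, is a 1,3-dipolar cycloaddition of an azide to an alkyne.

One group separates the two structures: the substituent on N8 of the azide is an allyl group in the allyl member and a methyl group in the methyl member. In the allyl member this substituent is a chain of three carbons, joined to N8 through its methylene end and ending in a terminal carbon-carbon double bond; in the methyl member it is a single carbon. Each azide is a chain of three nitrogens, N8, N5 and N7, drawn with a positive formal charge on N5 and a negative one on N7. The alkyne partner is identical in both members: a terminal alkyne whose C3 carries a benzene ring, with a fluorine meta to that point of attachment, and whose C4 carries a hydrogen. In both reactions two bonds form, N8-C3 and N7-C4, and no bond is drawn as breaking. The triple bond C3-C4 and the azide bonds N8-N5 and N5-N7 are drawn as ring bonds in the product. The varied group stands directly on N8, an atom that takes up one of the new bonds. Each product is a neutral ring of five atoms, N8, N5, N7, C4 and C3, with the fluorinated benzene ring on C3, a hydrogen on C4 and the varied group on N8; the double bond of the allyl group is untouched in the product of the allyl member.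

At 1.0 kcal/mol or less a gap counts as too close to call; one set of geometries, from the gas phase, serves both media; every barrier below is an electronic energy at B3LYP-D3(BJ)/def2-SVP; either member's barrier starts from the separated molecules.

In the gas phase, the allyl member has a barrier of 12.1 kcal/mol and the methyl member one of 13.3 kcal/mol; the allyl member's is the lower by 1.2 kcal/mol.

In a conductor-like polarizable continuum model of acetonitrile the barrier is 14.1 kcal/mol for the allyl member and 15.5 kcal/mol for the methyl member, a gap of 1.4 kcal/mol with the allyl member as the lower.

With the change of medium the allyl member's barrier moves by +2.0 kcal/mol and the methyl member's by +2.2 kcal/mol; taken as the methyl member's barrier less the allyl member's, the gap is +1.2 kcal/mol in the gas phase and +1.4 kcal/mol in the conductor-like model of acetonitrile, a move of 0.2 kcal/mol.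

Among 420 counted pairs that 327 reactions of the class form, a barrier's move has a median size of 2.0 kcal/mol, a gap's move one of 0.3 kcal/mol, and eight of ten gaps move by no more than 0.8 kcal/mol; counted over the 226 pairs whose gap is called in the gas phase: the same order in the conductor-like model of acetonitrile in 185, the other order in none, too close to call in 41; this pair is one of those counted.

Should a further pair of this class come up, the gap in the conductor-like model of acetonitrile is usually found within 0.8 kcal/mol of the gap in the gas phase; the barriers themselves move at least twice as far: 2.0 kcal/mol in the median against 0.3 kcal/mol; what is counted is how the change of medium carries through a pair, not the error of the continuum model.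

Worked on this pair: a move of 0.2 kcal/mol, within the 0.8 kcal/mol that eight of ten keep; the allyl member has the lower barrier in the gas phase and in the conductor-like model of acetonitrile alike: the order holds.

How often such an estimate holds was counted on some computed cases of the class; for further cases it may hold less often.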